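`CC(C)O/[CH:9]=[CH:2]\[CH2:8][O:3][C:7]#[N:5]>>CC(C)O[C@@H:9]([CH:2]=[CH2:8])[N:5]=[C:7]=[O:3]`

`C[Si](C)(C)C/[CH:9]=[CH:2]\[CH2:8][O:3][C:7]#[N:5]>>C[Si](C)(C)C[C@H:9]([CH:2]=[CH2:8])[N:5]=[C:7]=[O:3]`

As drawn, from left to right, either reaction is a [3,3]-sigmatropic rearrangement of an allylic cyanate or thiocyanate to an isocyanate or isothiocyanate.

One group is swapped between these two structures, and it sits on C9. The isopropoxy member carries an isopropoxy group there, bound through its oxygen, while the (trimethylsilyl)methyl member carries a methylene carbon that bears a trimethylsilyl group. Everything else in the two starting molecules is the same. C9 and C2 share a carbon-carbon double bond, and C8 is a methylene carbon on C2. C8 holds the oxygen O3, and O3 holds the cyano group made up of C7 and N5.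

In both reactions N5-C9 forms and O3-C8 breaks. At the transition state the reacting atoms C9, C2, C8, O3, C7 and N5 form a ring of six atoms. As drawn, C2-C9 drops to a single bond, C8-C2 rises to a double bond and C7-O3 rises to a double bond. N5-C7 is a triple bond in the reactant and a double bond in the product. The swapped group therefore stands directly on an atom that gains a bond. Each product is an isocyanate: C9 holds a hydrogen, the swapped group, a vinyl unit made of C2 and C8, and the nitrogen N5, which is joined through C7 to O3.

The barriers are given in electronic energy, in the gas phase; at 1.0 kcal/mol or less a gap counts as too close to call; both levels use one set of geometries, optimised at B3LYP-D3(BJ)/def2-SVP; either member's barrier starts from the reactant at its lowest located minimum.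

For the isopropoxy member the barrier at B3LYP/def2-SVP is 10.6 kcal/mol, for the (trimethylsilyl)methyl member it is 15.5 kcal/mol, a gap of 4.9 kcal/mol with the isopropoxy member as the lower.

The isopropoxy member's barrier stands at 9.3 kcal/mol and the (trimethylsilyl)methyl member's at 14.4 kcal/mol at B3LYP-D3(BJ)/def2-SVP: the isopropoxy member has the lower barrier, by 5.1 kcal/mol.

Going from B3LYP/def2-SVP to B3LYP-D3(BJ)/def2-SVP, the barrier of the isopropoxy member moves by -1.3 kcal/mol, that of the (trimethylsilyl)methyl member by -1.1 kcal/mol; the gap between the two, counted as the (trimethylsilyl)methyl member's barrier less the isopropoxy member's, changes from +4.9 kcal/mol to +5.1 kcal/mol, by 0.2 kcal/mol.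

Across 206 counted pairs of 148 reactions in this class, a barrier's move has a median size of 1.5 kcal/mol, a gap's move one of 0.5 kcal/mol, and eight of ten gaps move by no more than 1.2 kcal/mol; 144 of the pairs have a gap that is called at B3LYP/def2-SVP: at B3LYP-D3(BJ)/def2-SVP the order is kept in 132 of these, turned round in none and too close to call in 12; this pair is among those counted.

If a further pair of this class is in question, the gap at B3LYP-D3(BJ)/def2-SVP is usually found within 1.2 kcal/mol of the gap at B3LYP/def2-SVP; a single barrier is another matter: its median move, 1.5 kcal/mol, is at least twice the gap's, 0.5 kcal/mol; these numbers leave aside how near either level comes to the truth.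

This pair's own move of the gap, 0.2 kcal/mol, lies within the 1.2 kcal/mol that covers eight cases of ten; the order of the two holds, with the isopropoxy member the lower at B3LYP/def2-SVP as at B3LYP-D3(BJ)/def2-SVP.

How often such an estimate holds was counted on some computed cases of the class; for further cases it may hold less often.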